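`[F:5][C:2][F:8].COc1ccccc1C(C)(C)[C:4]#[CH:6]>>COc1ccccc1C(C)(C)[C:4]1=[CH:6][C:2]1([F:5])[F:8]`

`[F:5][C:2][F:8].CC(C)(c1cc(F)cc(F)c1)[C:4]#[CH:6]>>CC(C)(c1cc(F)cc(F)c1)[C:4]1=[CH:6][C:2]1([F:5])[F:8]`

As drawn, from left to right, either reaction is an addition of a singlet carbene to an alkyne (a cyclopropene forms).

The one change between the two structures lies on the aryl ring. The 2-methoxyphenyl member has a methoxy group on the ring carbon beside the point of attachment, and the 3,5-difluorophenyl member has a fluorine on each of the two ring carbons meta to the point of attachment. Everything else is shared. Each alkyne is a terminal one: C6 carries the hydrogen, and C4 carries a quaternary carbon with two methyl groups and the aryl ring. The partner in both reactions is difluorocarbene, whose carbon C2 holds F5 and F8. C2 attaches to both alkyne carbons: C2-C6 forms and C2-C4 forms. No bond is drawn as breaking. C6-C4 is drawn triple in the alkyne and double in the product. The aryl ring stands on the quaternary carbon next to C4, and the methoxy group or the two fluorines stand on that ring, further off from the reacting atoms. Neither C2 nor C6 bears the changed group. Each product has a three-membered ring. C2 is its carbon with two fluorines, and C4 and C6 are its two alkene carbons, with the quaternary carbon and its aryl ring still attached at C4.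

The numbers compared are barriers at B3LYP-D3(BJ)/def2-SVP in the gas phase; one set of geometries, from B3LYP-D3(BJ)/def2-SVP, serves both kinds of energy, and the harmonic frequencies come from there too; which barrier is the lower is said only for gaps over 1.0 kcal/mol; both members' barriers are counted from the separated molecules; a free energy here means 298.15 K and an ideal gas at 1 atm for every molecule; at the saddle point the two molecules move as one: of two molecules' translation and rotation only one molecule's is left, and the free energy counts that loss where the electronic energy does not.

In electronic energy the barrier is 4.0 kcal/mol for the 2-methoxyphenyl member and 5.8 kcal/mol for the 3,5-difluorophenyl member: the two lie 1.8 kcal/mol apart, and the 2-methoxyphenyl member has the lower barrier.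

The 2-methoxyphenyl member's barrier stands at 16.0 kcal/mol and the 3,5-difluorophenyl member's at 17.6 kcal/mol in free energy: the two lie 1.6 kcal/mol apart, and the 2-methoxyphenyl member has the lower barrier.

The change from electronic energy to free energy moves the 2-methoxyphenyl member's barrier by +12.0 kcal/mol and the 3,5-difluorophenyl member's by +11.8 kcal/mol; the gap, the 3,5-difluorophenyl member's barrier less the 2-methoxyphenyl member's, goes from +1.8 kcal/mol to +1.6 kcal/mol: a move of 0.2 kcal/mol.

Across 79 counted pairs of 36 reactions in this class, by size, the median move is 11.8 kcal/mol for a barrier and 0.2 kcal/mol for a gap, and eight gaps of ten move by 0.5 kcal/mol or less; where the gap is called in electronic energy, in 33 pairs, the order holds in free energy in 30, turns in none and is too close to call in 3; the count takes in this pair too.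

If a further pair of this class is in question, the estimate of the gap in free energy is the gap in electronic energy, to within 0.5 kcal/mol in eight cases of ten; the barriers themselves move at least twice as far: 11.8 kcal/mol in the median against 0.2 kcal/mol; the 0.5 kcal/mol comes from the spread of the gaps' moves and says nothing of the error of the harmonic treatment.

Here the gap moves by 0.2 kcal/mol, which is within the allowance of 0.5 kcal/mol; the order of the two holds, with the 2-methoxyphenyl member the lower in electronic energy as in free energy.

How often such an estimate holds was counted on some computed cases of the class; for further cases it may hold less often.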